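How high is the climb in `C=[C:1](N)[O:7][C:3](=[O:8])[N:2](C)C>>C=[C:1](N)[N:2](C)C.[O:8]=[C:3]=[O:7]`, and what does the saddle point look like?

The forecaster pictured one concerted shift of nitrogen on seeing these structures: N2 would leave C3 for C1, and carbon dioxide would go off with O7 and O8. The ring it expected at the transition state would hold four atoms: C1, O7, C3 and N2.

Now read the drawing with me. C1 carries the methylene end, the amino group and O7. O7 is joined to C3, and C3 also holds O8 as a carbonyl oxygen and N2 with its two methyl groups. On the right of the arrow N2 sits on C1, and C3 stands between O7 and O8. So N2-C1 forms, while C1-O7 and N2-C3 break, and C3-O7 rises to a double bond.

Let me go through the forecaster's reasoning before we touch any number. The forecaster reasoned that a four-membered cyclic transition state would be costly. It reasoned that the in-plane orbitals would overlap poorly during the shift. It thought the dimethylamino nitrogen would be a fair nucleophile once its lone pair came free of the carbonyl. It thought the release of carbon dioxide would give the step some driving force. The forecaster argued that the nitrogen would have to twist out of conjugation with C3 and that the enol carbon-oxygen bond would be strong. The forecaster concluded that these costs would outweigh the help. It expected N2-C3 and C1-O7 to be stretched at the transition state but still present. It expected both cleavages to be about equally complete, with the transition state in the middle of the path.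

Now we can turn to the calculation. The level is ωB97M-V/def2-TZVP//B3LYP-D3(BJ)/def2-SVP in the gas phase and the energies are given in electronic energy, unless something else is named; a barrier is counted from the minimum at the reactant end of the path. The path has a single stage. The climb you asked about comes out as a 54.5 kcal/mol barrier in electronic energy above the minimum at the reactant end of the path at ωB97M-V/def2-TZVP//B3LYP-D3(BJ)/def2-SVP in the gas phase. The blind forecast of 42.0 kcal/mol for the barrier in electronic energy above the minimum at the reactant end of the path at ωB97M-V/def2-TZVP//B3LYP-D3(BJ)/def2-SVP in the gas phase came out 12.5 kcal/mol too low. Over the whole step, the calculation gives a reaction energy of -7.1 kcal/mol in electronic energy between the minima at the two ends of the path at ωB97M-V/def2-TZVP//B3LYP-D3(BJ)/def2-SVP in the gas phase.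

Let us return to the bonds and take them one at a time. The optimised reactant has C1-O7 measuring 1.39 Å at the reactant end of the path, and the saddle point has C1-O7 measuring 1.76 Å at the transition state. The forecast of 1.95 Å for C1-O7 came out 0.19 Å too long. Now take the other breaking bond. The same two points of the path carry N2-C3 measuring 1.36 Å at the reactant end of the path and N2-C3 measuring 1.49 Å at the transition state. The forecast of 1.75 Å for N2-C3 came out 0.26 Å too long. The new bond comes next, and the path shows N2-C1 measuring 1.93 Å and N2-C1 measuring 1.41 Å at the product end of the path.

Lengths are one view of the saddle point, and the electrons give another. Bond orders are Wiberg bond orders in the IAO basis and charges are IAO charges, at B3LYP-D3(BJ)/def2-SVP. The three bonds that form or break stand at a bond order of 0.44 for N2-C1 at the transition state, a bond order of 0.49 for C1-O7 and a bond order of 0.84 for N2-C3. Around the carbon that becomes carbon dioxide, the structure has a bond order of 1.27 for C3-O7 and a bond order of 1.75 for C3-O8. Between the two breaking bonds, the bond order of C1-O7 at the transition state, 0.49, is smaller than that of N2-C3, 0.84.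

Charges are worth a look as pairs along the path. The oxygen pair is O7 with a charge of -0.34 e at the reactant end of the path and O7 with a charge of -0.43 e at the transition state. The carbon that it stays bonded to has C3 with a charge of 0.56 e at the reactant end of the path and C3 with a charge of 0.58 e at the transition state.

That leaves the question of how far each bond has come. N2-C1 stands at 40% of its change in bond order, and C1-O7 stands at 49% of its change in bond order. N2-C3 stands at 31% of its change in bond order, and on average the three forming and breaking bonds stand at 40% of their change in bond order. The two cleavages are less evenly advanced than the forecaster expected, with C1-O7 further broken than N2-C3. As for where the saddle point lies, the blind forecast that the transition state would be central does not hold: the saddle point is early.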